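`Cl/[CH:9]=[CH:8]\[CH:1]=[CH2:2].C[C:6]1=[CH:7]CCC1=O`

Student: How high is the barrier of this cycloaddition, and how does the number depend on the level of theory that is named with it?

Tutor: Begin with the bonds. C2-C6 forms and C9-C7 forms, and these two new bonds join the diene `[CH2:2]=[CH:1]/[CH:8]=[CH:9]\Cl` to the ring alkene of `C[C:6]1=[CH:7]CCC1=O`. Within the diene, C2-C1 drops to a single bond and C8-C9 drops to a single bond, while C1-C8 rises to a double bond. In the enone, C6-C7 drops to a single bond. With labels the whole step reads `Cl/[CH:9]=[CH:8]\[CH:1]=[CH2:2].C[C:6]1=[CH:7]CCC1=O>>C[C@@:6]12C(=O)CC[C@@H:7]1[C@@H:9](Cl)[CH:8]=[CH:1][CH2:2]2`. C9 carries the chlorine, C6 carries the methyl group and stands next to the carbonyl carbon, and the product `C[C@:6]12[CH2:2][CH:1]=[CH:8][C@H:9](Cl)[C@H:7]1CCC2=O` holds a new six-membered ring fused to the five-membered ketone ring along C6-C7.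

At the saddle point the reacting atoms form a ring of six atoms, and the approach is endo. The saddle point and the minima on both sides were optimised at B3LYP-D3(BJ)/def2-SVP; every other level named below is a single point on those geometries.

Now your question splits in two. What does going from the geometry's own level to each of the other levels do to the barrier? And how high does the barrier then stand at each of them? A word on the convention comes ahead of the energies: what follows is electronic energy at B3LYP-D3(BJ)/def2-SVP in the gas phase wherever nothing else is named, with each barrier counted from the separated molecules.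

Take the shifts in the order of the names, starting with the same functional and the triple-zeta basis set: set against B3LYP-D3(BJ)/def2-SVP, B3LYP-D3(BJ)/def2-TZVP//B3LYP-D3(BJ)/def2-SVP raises the barrier, counted from the separated molecules, by 5.1 kcal/mol, both in electronic energy in the gas phase. Next comes the second hybrid with the basis set of the optimisation: set against B3LYP-D3(BJ)/def2-SVP, PBE0-D3(BJ)/def2-SVP//B3LYP-D3(BJ)/def2-SVP lowers the barrier, counted from the separated molecules, by 1.2 kcal/mol, both in electronic energy in the gas phase. With the other basis set, set against B3LYP-D3(BJ)/def2-SVP, PBE0-D3(BJ)/def2-TZVP//B3LYP-D3(BJ)/def2-SVP raises the barrier, counted from the separated molecules, by 3.2 kcal/mol, both in electronic energy in the gas phase. Two range-separated levels remain. For the one, set against B3LYP-D3(BJ)/def2-SVP, ωB97M-V/def2-TZVP//B3LYP-D3(BJ)/def2-SVP raises the barrier, counted from the separated molecules, by 7.6 kcal/mol, both in electronic energy in the gas phase. For the other, set against B3LYP-D3(BJ)/def2-SVP, ωB97X-D/def2-TZVP//B3LYP-D3(BJ)/def2-SVP raises the barrier, counted from the separated molecules, by 9.6 kcal/mol, both in electronic energy in the gas phase.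

Those are the differences; what you quote in a paper is the barrier itself, always beside the name of its level. In the same order of levels, the barrier in electronic energy above the separated molecules in the gas phase, always with the saddle point and the minima on both sides as optimised at B3LYP-D3(BJ)/def2-SVP, comes to 19.2 kcal/mol at B3LYP-D3(BJ)/def2-SVP, 24.3 kcal/mol at B3LYP-D3(BJ)/def2-TZVP, 18.0 kcal/mol at PBE0-D3(BJ)/def2-SVP, 22.3 kcal/mol at PBE0-D3(BJ)/def2-TZVP, 26.8 kcal/mol at ωB97M-V/def2-TZVP and 28.7 kcal/mol at ωB97X-D/def2-TZVP.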